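Which bonds have to be made and broken in `CO[C:6](=O)[CH-:4][N+:8](C)(C)[C@H:9](CC#N)[CH:1]=[CH2:2]>>CO[C:6](=O)[C@H:4]([CH2:2]/[CH:1]=[CH:9]/CC#N)[N:8](C)C`? C2-C4 forms and C9-N8 breaks. Reading along the chain of atoms, C1-C9 rises to a double bond and C2-C1 drops to a single bond. C4 starts with the formal negative charge and sits beside the ester carbon C6, while N8 starts with the formal positive charge and two methyl groups. In the product, N8 is a neutral amine nitrogen, and C9 keeps its cyanomethyl arm. The step drawn here, read from left to right, is a [2,3]-sigmatropic rearrangement of an allylic sulfonium or ammonium ylide.

A careful reader now has to ask what is still open. How high is the saddle point between these two structures? Is that height one number, or does it shift with the kind of energy, with the handling of the low modes and with the standard state? Any height needs a convention: the level is ωB97M-V/def2-TZVP//B3LYP-D3(BJ)/def2-SVP in the gas phase, the energies are given in electronic energy and a barrier is counted from the reactant at its lowest located minimum, unless something else is named.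

The bare figure comes from the calculation as a 13.9 kcal/mol barrier in electronic energy above the reactant at its lowest located minimum at ωB97M-V/def2-TZVP//B3LYP-D3(BJ)/def2-SVP in the gas phase. What happens once zero-point motion is counted? The same saddle point stands at a 12.8 kcal/mol barrier in electronic energy with zero-point energy above the reactant at its lowest located minimum at ωB97M-V/def2-TZVP//B3LYP-D3(BJ)/def2-SVP in the gas phase. Enthalpy is the next thing to check, and here the path has a 12.7 kcal/mol barrier in enthalpy above the reactant at its lowest located minimum at ωB97M-V/def2-TZVP//B3LYP-D3(BJ)/def2-SVP in the gas phase.

What exactly is a free energy of activation? It is the gap between the transition state and the reactant in the quantity that governs the rate constant, at a stated temperature and standard state. With every vibration taken as harmonic, the step has a 12.6 kcal/mol barrier in free energy (harmonic, 1 atm) above the reactant at its lowest located minimum at ωB97M-V/def2-TZVP//B3LYP-D3(BJ)/def2-SVP in the gas phase. What does the handling of the low modes do to this figure? With the alternative handling in place, the saddle point shows a 12.8 kcal/mol barrier in free energy (low modes after Grimme, 1 atm) above the reactant at its lowest located minimum at ωB97M-V/def2-TZVP//B3LYP-D3(BJ)/def2-SVP in the gas phase.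

One convention remains to be tested, the standard state. On the concentration scale, the harmonic route gives a 12.6 kcal/mol barrier in free energy (harmonic, 1 M) above the reactant at its lowest located minimum at ωB97M-V/def2-TZVP//B3LYP-D3(BJ)/def2-SVP in the gas phase. The alternative route on that scale gives a 12.8 kcal/mol barrier in free energy (low modes after Grimme, 1 M) above the reactant at its lowest located minimum at ωB97M-V/def2-TZVP//B3LYP-D3(BJ)/def2-SVP in the gas phase.

Where does the step lead? The path ends with a reaction energy of -43.0 kcal/mol in electronic energy between the minima at the two ends of the path at ωB97M-V/def2-TZVP//B3LYP-D3(BJ)/def2-SVP in the gas phase. The step also shows a reaction energy of -43.2 kcal/mol in electronic energy between the minima at the two ends of the path at B3LYP-D3(BJ)/def2-SVP in the gas phase.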